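At the reactant end of the path, before any bond has started to change, every atom is bonded as on the left of this reaction: `O=C[C:4]#[N+:2][S-:5].COC(=O)[C:6]#[C:3]c1ccccc1>>COC(=O)[c:6]1[s:5][n:2][c:4](C=O)[c:3]1-c1ccccc1`. As drawn, from left to right, this step is a 1,3-dipolar cycloaddition of a nitrile sulfide to an alkyne. The nitrile sulfide `O=C[C:4]#[N+:2][S-:5]` is built on a chain of three heavy atoms, C4, N2 and S5. C4 and N2 share a triple bond, N2 and S5 a single bond, and as drawn N2 bears a formal positive charge and S5 a formal negative charge. A formyl group is attached to C4, and S5 carries no substituent at all. The alkyne `COC(=O)[C:6]#[C:3]c1ccccc1` has its triple bond between C3 and C6. A methyl ester group is attached to C6 and a phenyl ring to C3, so neither alkyne carbon bears a hydrogen atom and the two ends of the triple bond carry different groups. The two end atoms of the chain, C4 and S5, are the atoms that meet the alkyne. The reaction as drawn pairs them in this way: C4 bonds to C3, the carbon with the phenyl ring, and S5 bonds to C6, the carbon with the ester group. Two bonds form, C4-C3 and S5-C6, and none breaks. N2 takes part in neither new bond. C4-N2 and C3-C6, each drawn as a triple bond on the left, both remain as bonds of the ring on the right. The product carries one new five-membered ring, in which sulfur and nitrogen are neighbours. Read round that ring, the atoms run S5, N2, C4, C3, C6, and C6 is bonded back to S5. The formyl group stays on C4, the phenyl ring on C3 and the ester group on C6, so the carbon with the phenyl ring stands between the two carbons that bear the carbonyl groups. The formal charges of the left-hand side are gone from the drawn product, and every atom of both reactants is still present in it. Energies are electronic, at B3LYP-D3(BJ)/def2-SVP in the gas phase, counted from the complex of the two partners; how far a bond has come means the share made of its change in Wiberg bond order between the path's two ends. 14.5 kcal/mol is the barrier, -74.8 kcal/mol the reaction energy. The saddle point has C4-C3 at 2.46 Å (bond order 0.19) and S5-C6 at 2.57 Å (bond order 0.23). At the saddle point the two forming bonds have come 17% of their way on the mean; its class, 205 steps computed alike, has a median of 18%, with eight of ten from 16% to 20%: this step lies at the lower edge of that span, within a point of its end. Halved at the median of their reaction energies, -75.4 kcal/mol, these steps show a median of 17% at the saddle points of the more downhill half and of 19% in the other half: in this class the bonds have come less far at the saddle points of the more downhill steps; this step is of the less downhill half. Beside two other classes computed alike, from the most downhill on, each with its median reaction energy and the median of how far the bonds have come at its saddle points: this step's class, 205 steps: -75.4 kcal/mol, 18%; a six-electron ring closure of a dienylketene to a cyclohexa-2,4-dienone, 94 steps: -28.2 kcal/mol, 28%; a loss of carbon monoxide from a furan-2,3-dione to an alpha-oxoketene, 158 steps: +18.8 kcal/mol, 69%. On a next step of this step's class allow for 2 points to either side of the class's median: eight of ten or more of its steps lie within that; less far the more downhill that next step is. B3LYP-D3(BJ)/def2-SVP puts this step's reaction energy too high: on the same geometries ωB97M-V/def2-TZVP gives -85.6 kcal/mol. At ωB97M-V/def2-TZVP the median reaction energy for this step's class would be about -83 kcal/mol in place of -75.4 kcal/mol.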